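Note to self: this one is all about levels. The bonds to track in `C[S@:8](=[O:9])[CH2:1]/[CH:7]=[CH:4]/C=O>>C[S:8][O:9][C@H:4](C=O)[CH:7]=[CH2:1]`: C4-O9 has to form and C1-S8 has to break.

The step drawn here, read from left to right, is a [2,3]-sigmatropic rearrangement of an allylic sulfoxide or selenoxide (the Mislow-Evans type).

Reading the drawing: on the left, S8 carries a methyl group, O9 and the methylene carbon C1. C1 is bonded to C7, and C7 is double-bonded to C4, which carries the carbonyl group. On the right, O9 is bonded to C4 and to S8, and S8 keeps its methyl group. So S8-O9 drops to a single bond, C4-C7 drops to a single bond, and C7-C1 rises to a double bond. At the saddle point the reacting atoms C4, C7, C1, S8 and O9 form a ring of five atoms, and the aldehyde carbonyl group is s-cis to the reacting C4-C7 double bond.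

The saddle point and the minima on both sides were optimised at B3LYP-D3(BJ)/def2-SVP in the gas phase. Every other level below is a single point on those geometries. How high is the barrier at the optimisation level? What do the other levels give for this same saddle point, and what sign does the reaction energy carry at each?

For these notes, unless something else is named, barriers are counted from the reactant at its lowest located minimum and given in electronic energy, in the gas phase, at B3LYP-D3(BJ)/def2-SVP. At the optimisation level itself, the calculation gives a 13.4 kcal/mol barrier at B3LYP-D3(BJ)/def2-SVP in the gas phase, in electronic energy, above the reactant at its lowest located minimum. Across the whole step, it has a reaction energy of -3.4 kcal/mol at B3LYP-D3(BJ)/def2-SVP in the gas phase, in electronic energy, between the reactant and the product, each at its lowest located minimum.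

Now the basis set changes and the functional stays. Single points there come to a 22.1 kcal/mol barrier at B3LYP-D3(BJ)/def2-TZVP//B3LYP-D3(BJ)/def2-SVP in the gas phase, in electronic energy, above the reactant at its lowest located minimum. Going from B3LYP-D3(BJ)/def2-SVP to B3LYP-D3(BJ)/def2-TZVP//B3LYP-D3(BJ)/def2-SVP, in electronic energy in the gas phase, raises the barrier, counted from the reactant at its lowest located minimum, by 8.7 kcal/mol. For the whole step, these single points give a reaction energy of 9.8 kcal/mol at B3LYP-D3(BJ)/def2-TZVP//B3LYP-D3(BJ)/def2-SVP in the gas phase, in electronic energy, between the reactant and the product, each at its lowest located minimum.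

One level remains, and both functional and basis set change. Its single points yield a 21.4 kcal/mol barrier at M06-2X/6-31G(d)//B3LYP-D3(BJ)/def2-SVP in the gas phase, in electronic energy, above the reactant at its lowest located minimum. Going from B3LYP-D3(BJ)/def2-SVP to M06-2X/6-31G(d)//B3LYP-D3(BJ)/def2-SVP, in electronic energy in the gas phase, raises the barrier, counted from the reactant at its lowest located minimum, by 8.0 kcal/mol. Over the whole step, the calculation ends with a reaction energy of -5.4 kcal/mol at M06-2X/6-31G(d)//B3LYP-D3(BJ)/def2-SVP in the gas phase, in electronic energy, between the reactant and the product, each at its lowest located minimum.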